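What does this step's barrier come to in two kinds of calculation, and what should I allow for on a next step of its class?

In `C[N+:6](C)([O-:9])[CH2:7][CH2:2]C(=O)C(F)(F)F>>C[N:6](C)[OH:9].O=C(C(F)(F)F)[CH:2]=[CH2:7]`, H2-O9 has to form, and H2-C2 and C7-N6 have to break. As drawn, from left to right, this step is a Cope elimination. Take the reactant, `C[N+:6](C)([O-:9])[CH2:7][CH2:2]C(=O)C(F)(F)F`, from the nitrogen outward. N6 carries a formal positive charge and bears two methyl groups, O9 and the methylene carbon C7. O9 carries the formal negative charge and has no other bond. C7 is joined to C2, a second methylene carbon, and H2 is one of the two hydrogens on C2. C2 also bears a carbonyl carbon, which in turn carries a trifluoromethyl group. The atom that gives up H2 and the atom that receives it lie in the same molecule, with C7 and N6 between them along the chain. The step splits that molecule into two. C2-C7 rises to a double bond, giving the ketone `[CH2:7]=[CH:2]C(=O)C(F)(F)F`, with C7 now a terminal methylene end. O9 now bears the former H2, and N6 is neutral in `CN(C)O`.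

Geometries from B3LYP-D3(BJ)/def2-SVP; on them electronic energies in the gas phase, barriers from the reactant at its lowest located minimum. At B3LYP/def2-SVP this step's barrier is 7.7 kcal/mol, at B3LYP-D3(BJ)/def2-SVP 9.3 kcal/mol: a move by +1.6 kcal/mol. The moves of 81 steps computed alike in its class have the median +0.7 kcal/mol; eight of ten of those steps lie between -0.2 kcal/mol and +1.6 kcal/mol: this step lies at the upper edge of that span. In size the class's median move, +0.7 kcal/mol, stays under the allowance, so the allowance matters more; for a next step computed alike, put the B3LYP-D3(BJ)/def2-SVP barrier at the B3LYP/def2-SVP barrier plus the class's median, allowance 0.9 kcal/mol: no fewer than eight of ten counted steps lay within the allowance. Two distances for this step: 1.6 kcal/mol between its barriers at B3LYP/def2-SVP and at B3LYP-D3(BJ)/def2-SVP as they stand, 0.9 kcal/mol once the median is added (8.4 kcal/mol): the latter is within the allowance. This step is one of the 81 steps counted.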